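`C[N-:3][N+:5]#[C:6]C(F)(F)F.COC[C:9]#[C:7]C`

Let us begin with the bonds, and you can check each against the drawing. C6-C7 forms and N3-C9 forms. These are the two new bonds that join `C[N-][N+]#CC(F)(F)F` to the alkyne `CC#CCOC`. The labelled reaction is `C[N-:3][N+:5]#[C:6]C(F)(F)F.COC[C:9]#[C:7]C>>COC[c:9]1[n:3](C)[n:5][c:6](C(F)(F)F)[c:7]1C`.

Where do the groups sit? C6 carries the trifluoromethyl group, and N3 carries a methyl group. On the alkyne, C7 bears a methyl group and C9 bears the methoxymethyl group. N5 stands between N3 and C6, so once the two new bonds are closed you can walk round a ring through N3, N5, C6, C7 and C9. That ring is in the product `COCc1c(C)c(C(F)(F)F)nn1C`. At the saddle point the reacting atoms form a ring of five atoms.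

The saddle point and the minima on both sides of it were optimised at B3LYP-D3(BJ)/def2-SVP, and every other level here is a single point on those geometries.

What is open? How high is the barrier at the geometry's own level? What does each of the other levels give for it, and what for the reaction energy?

One convention comes before any energy: what follows is electronic energy at B3LYP-D3(BJ)/def2-SVP in the gas phase wherever nothing else is named, with each barrier counted from the complex of the two partners. For the geometry's own level you find a barrier in electronic energy above the complex of the two partners at B3LYP-D3(BJ)/def2-SVP in the gas phase that comes to 11.8 kcal/mol. The product side comes with a reaction energy of -107.6 kcal/mol in electronic energy between the minima at the two ends of the path at B3LYP-D3(BJ)/def2-SVP in the gas phase.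

Now take the other levels by name, one after another. On those geometries the calculation yields a barrier in electronic energy above the complex of the two partners at M06-2X/6-31G(d)//B3LYP-D3(BJ)/def2-SVP in the gas phase that comes to 13.2 kcal/mol. As for the shift, going from B3LYP-D3(BJ)/def2-SVP to M06-2X/6-31G(d)//B3LYP-D3(BJ)/def2-SVP, in electronic energy in the gas phase, raises the barrier, counted from the complex of the two partners, by 1.3 kcal/mol. Its companion number is a reaction energy of -114.6 kcal/mol in electronic energy between the minima at the two ends of the path at M06-2X/6-31G(d)//B3LYP-D3(BJ)/def2-SVP in the gas phase.

What about the next basis set in the list? There the computed value is a barrier in electronic energy above the complex of the two partners at M06-2X/6-311+G(d,p)//B3LYP-D3(BJ)/def2-SVP in the gas phase that comes to 14.1 kcal/mol. Against the starting level, going from B3LYP-D3(BJ)/def2-SVP to M06-2X/6-311+G(d,p)//B3LYP-D3(BJ)/def2-SVP, in electronic energy in the gas phase, raises the barrier, counted from the complex of the two partners, by 2.3 kcal/mol. Alongside it stands a reaction energy of -110.1 kcal/mol in electronic energy between the minima at the two ends of the path at M06-2X/6-311+G(d,p)//B3LYP-D3(BJ)/def2-SVP in the gas phase.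

One level remains. It comes with a reaction energy of -110.5 kcal/mol in electronic energy between the minima at the two ends of the path at ωB97X-D/def2-TZVP//B3LYP-D3(BJ)/def2-SVP in the gas phase. And the barrier? On the same geometries you obtain a barrier in electronic energy above the complex of the two partners at ωB97X-D/def2-TZVP//B3LYP-D3(BJ)/def2-SVP in the gas phase that comes to 16.3 kcal/mol. For the shift, going from B3LYP-D3(BJ)/def2-SVP to ωB97X-D/def2-TZVP//B3LYP-D3(BJ)/def2-SVP, in electronic energy in the gas phase, raises the barrier, counted from the complex of the two partners, by 4.5 kcal/mol.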